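The bonds to be made and broken are named on the labelled reaction `CC(C)/[C:8](=[CH:1]/[C:5](C)=[O:7])[CH3:4]>>CC(C)[C:8](/[CH:1]=[C:5](/C)[OH:7])=[CH2:4]`: H4-O7 forms and H4-C4 breaks. As drawn, from left to right, this step is a [1,5] sigmatropic shift of hydrogen from a methyl group, cis to the carbonyl group, to the oxygen of an enone or enal, giving a dienol. The reactant `C[C:5](=[O:7])/[CH:1]=[C:8](\[CH3:4])C(C)C` is an enone: C5 carries O7 as its carbonyl oxygen and a methyl group, and C1, with one hydrogen of its own, joins C5 to C8 through the C8-C1 double bond. C8 bears an isopropyl group and the methyl group C4, whose three hydrogens include H4. The product `[CH2:4]=[C:8](/[CH:1]=[C:5](/C)[OH:7])C(C)C` is a dienol: O7 is now the hydroxyl oxygen on C5, beside the methyl group, and C4 is a methylene end on C8. H4 passes from C4 to O7. C4-C8 rises to a double bond, and C1-C5 rises to a double bond. C8-C1 drops to a single bond, and C5-O7 drops to a single bond. The geometries come from B3LYP-D3(BJ)/def2-SVP and stay the same at both levels; all energies are electronic energies in the gas phase; each reaction energy is taken between the reactant and the product, each at its lowest located minimum. For this step the calculation gives a reaction energy of 8.4 kcal/mol at M06-2X/def2-TZVP and of 10.2 kcal/mol at ωB97M-V/def2-TZVP; the shift is +1.8 kcal/mol. Among the 153 steps counted for this class, shifts run from +1.5 kcal/mol to +2.0 kcal/mol in eight cases of ten, with a median of +1.8 kcal/mol; this step is among those counted and lies inside that span. Given a further step of the class, its reaction energy at M06-2X/def2-TZVP plus 1.8 kcal/mol stands for the one at ωB97M-V/def2-TZVP; 0.3 kcal/mol is the margin, as far as that span reaches from the median; what the margin covers is the shift's spread among the counted steps, not the error of either level. Worked on this step, 8.4 kcal/mol plus 1.8 kcal/mol makes 10.2 kcal/mol: the value at ωB97M-V/def2-TZVP, to the tenth.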